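`C[B:6](C)[C@H:1]1[CH:3]=[CH:2][CH:8]=[C:4]1c1c(F)c(F)c(F)c(F)c1F`

Start with what sits where. In the reactant a dimethylboryl group stands on C1, a ring carbon that also carries one hydrogen. Its neighbour C4 carries a pentafluorophenyl group and has a double bond to C8. The other ring double bond is C2-C3. The ring has five carbons. The reaction as drawn: `C[B:6](C)[C@H:1]1[CH:3]=[CH:2][CH:8]=[C:4]1c1c(F)c(F)c(F)c(F)c1F>>C[B:6](C)[C@@:4]1(c2c(F)c(F)c(F)c(F)c2F)[CH:1]=[CH:3][CH:2]=[CH:8]1`. Reading across, B6-C1 breaks and B6-C4 forms, so boron moves to the neighbouring ring carbon and C4 ends up holding both groups. C4-C8 and C2-C3 each drop to a single bond, while C1-C3 and C8-C2 each rise to a double bond.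

The step drawn here, read from left to right, is a [1,5]-sigmatropic shift of a boryl group around a cyclopentadiene ring.

From the structures alone, the forecaster reasoned that the empty p orbital on boron would accept electron density from the diene, and that the group would bridge C1 and C4. The pentafluorophenyl group on C4 should make the diene a poorer donor. Boron should also find it harder to reach a carbon already carrying an aryl group. The forecaster concluded that the barrier would sit above that of the bare ring. For the overall energy, the forecaster argued that the aryl group would lose its conjugation with the diene once it shared C4 with boron. Two groups on one quaternary carbon should add a further cost. The forecaster judged that some help from the boron p orbital and the ring bonds would fall short of that loss. The product should therefore lie above the reactant.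

How high is the step? What follows is electronic energy at ωB97M-V/def2-TZVP on geometries from B3LYP-D3(BJ)/def2-SVP in the gas phase wherever nothing else is named, with each barrier counted from the reactant at its lowest located minimum. The calculation gives a 7.2 kcal/mol barrier in electronic energy above the reactant at its lowest located minimum at ωB97M-V/def2-TZVP//B3LYP-D3(BJ)/def2-SVP in the gas phase. The blind forecast of 14.0 kcal/mol for the barrier in electronic energy above the reactant at its lowest located minimum at ωB97M-V/def2-TZVP//B3LYP-D3(BJ)/def2-SVP in the gas phase came out 6.8 kcal/mol too high.

A barrier also depends on where the count begins. The path has a minimum of its own at the reactant end. Here the path shows a 7.3 kcal/mol barrier in electronic energy above the minimum at the reactant end of the path at ωB97M-V/def2-TZVP//B3LYP-D3(BJ)/def2-SVP in the gas phase.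

The structures can stay as they are while the energy method changes. With the saddle point and the minima on both sides kept as optimised at B3LYP-D3(BJ)/def2-SVP, the barrier in electronic energy above the reactant at its lowest located minimum in the gas phase comes to 9.8 kcal/mol at B3LYP-D3(BJ)/def2-SVP, 11.2 kcal/mol at B3LYP/6-31G(d), 7.5 kcal/mol at M06-2X/def2-TZVP, 8.0 kcal/mol at ωB97X-D/6-311+G(d,p) and 7.2 kcal/mol at ωB97M-V/def2-TZVP. What does each method do to the value from the geometry's own level? First, set against B3LYP-D3(BJ)/def2-SVP, B3LYP/6-31G(d)//B3LYP-D3(BJ)/def2-SVP raises the barrier, counted from the reactant at its lowest located minimum, by 1.4 kcal/mol, both in electronic energy in the gas phase. Then, set against B3LYP-D3(BJ)/def2-SVP, M06-2X/def2-TZVP//B3LYP-D3(BJ)/def2-SVP lowers the barrier, counted from the reactant at its lowest located minimum, by 2.3 kcal/mol, both in electronic energy in the gas phase. And set against B3LYP-D3(BJ)/def2-SVP, ωB97X-D/6-311+G(d,p)//B3LYP-D3(BJ)/def2-SVP lowers the barrier, counted from the reactant at its lowest located minimum, by 1.8 kcal/mol, both in electronic energy in the gas phase.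

Where does the step lead? The step has a reaction energy in electronic energy between the minima at the two ends of the path at ωB97M-V/def2-TZVP//B3LYP-D3(BJ)/def2-SVP in the gas phase that comes to 5.0 kcal/mol. The path shows a reaction energy in electronic energy between the minima at the two ends of the path at B3LYP-D3(BJ)/def2-SVP in the gas phase that comes to 7.6 kcal/mol. The calculation adds a reaction energy in electronic energy between the separate, relaxed molecules of the two sides at ωB97M-V/def2-TZVP//B3LYP-D3(BJ)/def2-SVP in the gas phase that comes to 4.9 kcal/mol. On the balance between the two sides, the blind forecast of 4.0 kcal/mol for the reaction energy in electronic energy between the separate, relaxed molecules of the two sides at ωB97M-V/def2-TZVP//B3LYP-D3(BJ)/def2-SVP in the gas phase came out 0.9 kcal/mol too low, which counts as a hit.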